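Let us put the step on the board: `Brc1ccc([C:5]2=[CH:1][CH:8]=[CH:2][C@@H:3]2[SiH3:9])cc1>>Brc1ccc([C@:5]2([SiH3:9])[CH:3]=[CH:2][CH:8]=[CH:1]2)cc1`. On the left the silyl group sits on C3, the one saturated carbon of the five-membered ring. Its ring neighbour C5 carries the bromophenyl group and belongs to the diene. On the right C5 holds both the silyl group and the bromophenyl group, and C3 has joined the diene. Reading across, we see Si9-C5 form and Si9-C3 break. C3-C2 and C1-C8 each rise to a double bond, while C5-C1 and C8-C2 each drop to a single bond.

As drawn, from left to right, this step is a [1,5]-sigmatropic shift of a silyl group around a cyclopentadiene ring.

What would we say with only these drawings in hand? The forecaster reasoned that silyl shifts of this kind should be intrinsically easy. It reasoned that a large, polarizable silicon could bridge the two adjacent carbons in the transition state. The aryl group on C5 would be conjugated with the diene in the reactant, and that conjugation should be largely lost in the product. The product was therefore expected to lie above the reactant. The forecaster expected this to push the barrier somewhat above the intrinsic value. It expected only modest help from the aryl group at the transition state.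

We need one convention now: the level is ωB97M-V/def2-TZVP//B3LYP-D3(BJ)/def2-SVP in the gas phase and the energies are given in electronic energy, unless something else is named; a barrier is counted from the reactant at its lowest located minimum. For the climb to the saddle point, the calculation gives a barrier of 14.5 kcal/mol in electronic energy above the reactant at its lowest located minimum at ωB97M-V/def2-TZVP//B3LYP-D3(BJ)/def2-SVP in the gas phase. On the height of that climb, the blind forecast of 16.0 kcal/mol for the barrier in electronic energy above the reactant at its lowest located minimum at ωB97M-V/def2-TZVP//B3LYP-D3(BJ)/def2-SVP in the gas phase was 1.5 kcal/mol too high, which counts as a hit.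

We can also ask where the count starts. Counting from the path's own reactant end, we write down a barrier of 14.5 kcal/mol in electronic energy above the minimum at the reactant end of the path at ωB97M-V/def2-TZVP//B3LYP-D3(BJ)/def2-SVP in the gas phase.

Now we keep the structures and change the method: with the saddle point and the minima on both sides kept as optimised at B3LYP-D3(BJ)/def2-SVP, the barrier in electronic energy above the reactant at its lowest located minimum in the gas phase comes to 17.2 kcal/mol at B3LYP-D3(BJ)/def2-SVP, 18.0 kcal/mol at B3LYP/6-31G(d), 16.7 kcal/mol at B3LYP-D3(BJ)/def2-TZVP, 14.0 kcal/mol at PBE0-D3(BJ)/def2-TZVP and 14.5 kcal/mol at ωB97M-V/def2-TZVP. Let us take those comparisons one at a time. Going from B3LYP-D3(BJ)/def2-SVP to B3LYP/6-31G(d)//B3LYP-D3(BJ)/def2-SVP, in electronic energy in the gas phase, moves the barrier, counted from the reactant at its lowest located minimum, by 0.8 kcal/mol, which counts as about the same. Next on our list, going from B3LYP-D3(BJ)/def2-SVP to B3LYP-D3(BJ)/def2-TZVP//B3LYP-D3(BJ)/def2-SVP, in electronic energy in the gas phase, moves the barrier, counted from the reactant at its lowest located minimum, by 0.5 kcal/mol, which counts as about the same. The third comparison brings in a different functional: going from B3LYP-D3(BJ)/def2-SVP to PBE0-D3(BJ)/def2-TZVP//B3LYP-D3(BJ)/def2-SVP, in electronic energy in the gas phase, lowers the barrier, counted from the reactant at its lowest located minimum, by 3.2 kcal/mol.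

Last we surround the molecule with a continuum. Going from the gas phase to a conductor-like polarizable continuum model of acetonitrile at B3LYP-D3(BJ)/def2-SVP, in electronic energy, moves the barrier, counted from the reactant at its lowest located minimum, by 0.1 kcal/mol, which counts as about the same, and going from the gas phase to the SMD (solvation model based on density) continuum model of acetonitrile at B3LYP-D3(BJ)/def2-SVP, in electronic energy, moves the barrier, counted from the reactant at its lowest located minimum, by 0.2 kcal/mol, which counts as about the same. The second solvent gets both treatments as well: going from the gas phase to a conductor-like polarizable continuum model of toluene at B3LYP-D3(BJ)/def2-SVP, in electronic energy, moves the barrier, counted from the reactant at its lowest located minimum, by 0.0 kcal/mol, which counts as about the same, and going from the gas phase to the SMD (solvation model based on density) continuum model of toluene at B3LYP-D3(BJ)/def2-SVP, in electronic energy, moves the barrier, counted from the reactant at its lowest located minimum, by 0.2 kcal/mol, which counts as about the same.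

Where does the step lead? The step ends on a reaction energy of 5.5 kcal/mol in electronic energy between the minima at the two ends of the path at ωB97M-V/def2-TZVP//B3LYP-D3(BJ)/def2-SVP in the gas phase. The path's two ends also come to a reaction energy of 7.7 kcal/mol in electronic energy between the minima at the two ends of the path at B3LYP-D3(BJ)/def2-SVP in the gas phase. The separated molecules come to a reaction energy of 5.4 kcal/mol in electronic energy between the separate, relaxed molecules of the two sides at ωB97M-V/def2-TZVP//B3LYP-D3(BJ)/def2-SVP in the gas phase. The blind forecast of 4.0 kcal/mol for the reaction energy in electronic energy between the separate, relaxed molecules of the two sides at ωB97M-V/def2-TZVP//B3LYP-D3(BJ)/def2-SVP in the gas phase was 1.4 kcal/mol too low, which counts as a hit.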